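`C[C:4](C)=[N:8][C:3](N)=[C:5](C)C`

A ring of four reacting atoms at the saddle point, C3, N8, C4 and C5, carries every bond change of the step `C[C:4](C)=[N:8][C:3](N)=[C:5](C)C>>C[C:4]1(C)[N:8]=[C:3](N)[C:5]1(C)C`. Read from the drawing, the open chain holds a double bond C4-N8 and a double bond C3-C5, and a single bond links N8 to C3. On the way to the product, C4-C5 forms, C3-C5 drops to a single bond, C3-N8 rises to a double bond and C4-N8 drops to a single bond. The product as drawn is a four-membered ring. C4 and C5 each carry two methyl groups, and C3 carries the amino group.

Nothing in the drawing gives an energy: it shows which bonds change and leaves open what the change costs. How high is the saddle point above the open chain? Does that height stay the same from one level of theory to another? And where does the ring product stand against the open chain?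

Every barrier has to carry its level, and the first thing to check is where the structures came from. The saddle point and the minima on both sides were optimised at B3LYP-D3(BJ)/def2-SVP in gas phase. The levels B3LYP/def2-SVP and ωB97M-V/def2-TZVP enter as single points on those structures. What follows is electronic energy at B3LYP-D3(BJ)/def2-SVP in the gas phase wherever nothing else is named, with each barrier counted from the minimum at the reactant end of the path.

What does a change of level do to the barrier? Going from B3LYP-D3(BJ)/def2-SVP to ωB97M-V/def2-TZVP//B3LYP-D3(BJ)/def2-SVP, in electronic energy in the gas phase, raises the barrier, counted from the minimum at the reactant end of the path, by 1.1 kcal/mol. A shift is only a difference, and a careful reader still wants the heights themselves. How high is the saddle point at each level? With the saddle point and the minima on both sides kept as optimised at B3LYP-D3(BJ)/def2-SVP, the barrier in electronic energy above the minimum at the reactant end of the path in the gas phase comes to 35.8 kcal/mol at B3LYP-D3(BJ)/def2-SVP, 36.8 kcal/mol at B3LYP/def2-SVP and 36.9 kcal/mol at ωB97M-V/def2-TZVP.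

Now the two ends of the path: where does the ring product stand against the open chain? For the path from open chain to ring, the calculation gives a 1.3 kcal/mol reaction energy in electronic energy between the minima at the two ends of the path at B3LYP-D3(BJ)/def2-SVP in the gas phase. Next comes a 2.3 kcal/mol reaction energy in electronic energy between the minima at the two ends of the path at B3LYP/def2-SVP//B3LYP-D3(BJ)/def2-SVP in the gas phase. Third in that order stands a -2.9 kcal/mol reaction energy in electronic energy between the minima at the two ends of the path at ωB97M-V/def2-TZVP//B3LYP-D3(BJ)/def2-SVP in the gas phase.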